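Notes to self on the ring opening `C[CH:7]1[C:8](N)=[N+:6]=[C-:5][CH2:3]1>>C/[CH:7]=[C:8](\N)[N:6]=[C:5]=[CH2:3]`.

Bond bookkeeping, straight from the drawing. C7-C3 breaks, and that is the only bond that is lost outright. C3-C5 rises to a double bond, and C8-C7 rises to a double bond as well. C8-N6 drops to a single bond. N6-C5 is drawn double on both sides, so the drawing has nothing to say about it.

What the reactant `C[CH:7]1[C:8](N)=[N+:6]=[C-:5][CH2:3]1` looks like: a ring made of C7, C8, N6, C5 and C3. C7 carries a methyl group, C8 carries an amino group, N6 has the formal plus charge and C5 the formal minus charge. C3 is the methylene member and sits between C5 and C7.

What the product `C/[CH:7]=[C:8](\N)[N:6]=[C:5]=[CH2:3]` looks like: an open chain with no formal charges. C3 is now a terminal methylene end, joined through C5 to N6 by two cumulated double bonds. N6 is singly bonded to C8, and C8 still has its amino group while being doubly bonded to C7, which keeps its methyl group.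

At the saddle point the reacting atoms form a ring of five atoms, and every one of the labelled atoms takes part.

Open questions for these notes. How high is the climb to the point where the ring gives way? How much does that number move when the same structures are given to another level? And where does the open chain lie relative to the ring?

Convention for everything below: the level is B3LYP-D3(BJ)/def2-SVP in the gas phase and the energies are given in electronic energy, unless something else is named; a barrier is counted from the minimum at the reactant end of the path.

For the starting number, the calculation gives a 22.3 kcal/mol barrier in electronic energy above the minimum at the reactant end of the path at B3LYP-D3(BJ)/def2-SVP in the gas phase. For the other end of the path it gives a reaction energy in electronic energy between the minima at the two ends of the path at B3LYP-D3(BJ)/def2-SVP in the gas phase that comes to -23.0 kcal/mol.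

Now the same level with the dispersion term taken away. The calculation gives a 22.5 kcal/mol barrier in electronic energy above the minimum at the reactant end of the path at B3LYP/def2-SVP//B3LYP-D3(BJ)/def2-SVP in the gas phase. As for that term, at B3LYP-D3(BJ)/def2-SVP, in electronic energy, the D3(BJ) dispersion term moves the barrier, counted from the minimum at the reactant end of the path, by 0.2 kcal/mol, which counts as about the same. The open chain then comes with a reaction energy in electronic energy between the minima at the two ends of the path at B3LYP/def2-SVP//B3LYP-D3(BJ)/def2-SVP in the gas phase that comes to -24.5 kcal/mol.

Next level in the list. The calculation gives a 28.2 kcal/mol barrier in electronic energy above the minimum at the reactant end of the path at M06-2X/def2-TZVP//B3LYP-D3(BJ)/def2-SVP in the gas phase. Against the starting number, going from B3LYP-D3(BJ)/def2-SVP to M06-2X/def2-TZVP//B3LYP-D3(BJ)/def2-SVP, in electronic energy in the gas phase, raises the barrier, counted from the minimum at the reactant end of the path, by 5.9 kcal/mol. For the two ends of the path it gives a reaction energy in electronic energy between the minima at the two ends of the path at M06-2X/def2-TZVP//B3LYP-D3(BJ)/def2-SVP in the gas phase that comes to -21.8 kcal/mol.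

Final level in the list. The calculation gives a 29.9 kcal/mol barrier in electronic energy above the minimum at the reactant end of the path at ωB97M-V/def2-TZVP//B3LYP-D3(BJ)/def2-SVP in the gas phase, and for the two ends it gives a reaction energy in electronic energy between the minima at the two ends of the path at ωB97M-V/def2-TZVP//B3LYP-D3(BJ)/def2-SVP in the gas phase that comes to -16.6 kcal/mol. Against the starting number, going from B3LYP-D3(BJ)/def2-SVP to ωB97M-V/def2-TZVP//B3LYP-D3(BJ)/def2-SVP, in electronic energy in the gas phase, raises the barrier, counted from the minimum at the reactant end of the path, by 7.6 kcal/mol.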